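Groups on the reacting atoms come first, so here is the drawing to read them from: `COC(=O)[C:3]1=[C:4](C(=O)N(C)C)[C@@H:2]2O[C@H:7]1[CH:1]=[CH:6]2>>COC(=O)[c:3]1[c:4](C(=O)N(C)C)[cH:2]o[cH:7]1.[CH:6]#[CH:1]`. As drawn, from left to right, this step is a retro-Diels-Alder loss of an alkyne from a 7-oxanorbornadiene to a furan. Start at the substituted side of the bicycle. C3 carries the methyl ester group and C4 the dimethylamide group, each attached through its carbonyl carbon, and the drawn double bond C4-C3 joins these two carbons. C2 and C7 are the bridgeheads. Each carries one hydrogen and the bridging oxygen, and no other group. C2 is bonded to C4, which puts it next to the carbon with the dimethylamide group. C7 is bonded to C3, which puts it next to the carbon with the ester group. C1 and C6 make up the other two-carbon bridge, a double bond with one hydrogen on each carbon and no substituent; C6 is attached to C2, and C1 to C7.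

Counting rings in the reactant: the oxygen bridge closes two five-membered rings, one through the ester and amide carbons and one through the unsubstituted alkene carbons, and the carbon skeleton alone is a six-membered ring.

Now the changes. Two bonds break, C2-C6 and C7-C1, and no bond forms, so one molecule becomes two. The C1-C6 unit leaves as acetylene, its drawn double bond ending as a triple bond. What remains is the five-membered ring of the oxygen, C2, C4, C3 and C7, which is now a furan with the ester group on C3, the dimethylamide group on C4, and a hydrogen on each of C2 and C7. Drawing that furan with localised double bonds, C2-C4 gains double-bond character, C3-C7 gains double-bond character, and C4-C3 drops to a single bond. The bridging oxygen keeps both of its bonds to carbon, and nothing changes inside the ester or the amide. The two breaking bonds are different bonds as drawn: C2-C6 starts at the bridgehead beside the amide carbon, C7-C1 at the bridgehead beside the ester carbon.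

At B3LYP-D3(BJ)/def2-SVP in the gas phase: electronic energies, counted from the minimum at the reactant end of the path; a bond's progress is the share made of its change in Wiberg bond order between the path's two ends. The barrier comes to 37.9 kcal/mol, the reaction energy to +11.0 kcal/mol. The saddle point in numbers: C2-C6 2.17 Å (bond order 0.37) and C7-C1 2.12 Å (bond order 0.40). At the saddle point the two breaking bonds have come 61% of their way on the mean; its class, 90 steps computed alike, has a median of 60%, with eight of ten from 59% to 62%: this step lies at the upper edge of that span, within a point of its end. Halved at the median of their reaction energies, +11.2 kcal/mol, these steps show a median of 60% at the saddle points of the less uphill half and of 61% in the other half: within a point of each other: in this class the two halves do not part; this step is of the less uphill half. The 87 classes computed alike, cut in three by their median reaction energies: in the most downhill third (-107.9 kcal/mol to -31.5 kcal/mol) the classes' saddle points lie at a median of 27%, in the middle third at 39%, in the third at the uphill end (-9.5 kcal/mol to +39.7 kcal/mol) at 51%; this step's class, at +11.2 kcal/mol, is of the last third; for related steps textbooks know this direction, the more downhill the earlier the saddle point, as the Hammond postulate. Eight of ten or more of the steps of this step's class keep within 2 points of its median; allow for as much on a next step of the class.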